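`C[C:2](C)=[CH:4][N+](=O)[O-].Fc1ccc([C:10](=[O:6])[O:5][OH:9])cc1`

Study note, read straight off the drawing. C2 carries two methyl groups, C4 carries a nitro group and one hydrogen, and a double bond joins C2 to C4. With labels, the step is `C[C:2](C)=[CH:4][N+](=O)[O-].Fc1ccc([C:10](=[O:6])[O:5][OH:9])cc1>>C[C:2]1(C)[C@@H:4]([N+](=O)[O-])[O:9]1.Fc1ccc([C:10]([OH:6])=[O:5])cc1`. As drawn, from left to right, this step is an epoxidation of an alkene by a peracid (the Prilezhaev reaction).

The left side holds two molecules. One is the nitroalkene just described, with the formal plus charge on the nitro nitrogen and the formal minus charge on one nitro oxygen. The other is the peracid, para-fluoroperbenzoic acid. Its benzene ring has fluorine para to the ring carbon that bears C10. C10 has a double bond to O6 and a single bond to O5, O5 is bonded to O9, and O9 is bonded to H9.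

The right side holds two molecules as well. One is an epoxide, a three-membered ring of C2, C4 and O9, with C4 drawn as a stereocentre. The other is para-fluorobenzoic acid, in which C10 now bears the carboxylic acid group.

Three bonds are new on the product side: C2-O9 and C4-O9, which close the ring, and H9-O6. Two are gone: O9-O5 and O9-H9. O9 passes from O5 to the two alkene carbons, and H9 passes from O9 to O6. C2-C4 drops to a single bond. O5-C10 rises to a double bond, and C10-O6 drops to a single bond.

Reaction energies are differences between the separate, relaxed molecules of the two sides; the comparison is of electronic energies in the gas phase; both levels are run on one set of geometries, from B3LYP-D3(BJ)/def2-SVP. This step's reaction energy is -55.0 kcal/mol at M06-2X/def2-TZVP and -52.5 kcal/mol at ωB97M-V/def2-TZVP; the shift is +2.5 kcal/mol. For this class (503 counted steps), shifts run from +2.5 kcal/mol to +3.8 kcal/mol in eight cases of ten, with a median of +3.1 kcal/mol; among those counted, this step lies at the lower end of that span. As to a further step of the class, add 3.1 kcal/mol to the value at M06-2X/def2-TZVP, and the result estimates its reaction energy at ωB97M-V/def2-TZVP, with a margin of 0.7 kcal/mol (how far the span above reaches from its median); it is the shift's spread that the margin measures: how near either level comes to the true value is another matter. Applied to this step, the rule turns -55.0 kcal/mol into -51.9 kcal/mol (plus 3.1 kcal/mol); at ωB97M-V/def2-TZVP the calculation gives -52.5 kcal/mol; the difference, 0.6 kcal/mol, is inside the margin.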